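In `[N-:2]=[N+:1]=[O:5].C[C:9]#[C:4]c1ccccc1Cl>>C[c:9]1[o:5][n:1][n:2][c:4]1-c1ccccc1Cl` two bonds have to be made and none is broken outright: O5 forms a new bond to C9, and N2 forms a new bond to C4. One molecule is nitrous oxide, an open chain of three atoms with N1 at its centre, joined to N2 on one side and to O5 on the other by two drawn double bonds. The formal negative charge stands on N2, the terminal nitrogen, and the formal positive charge on N1, which takes neither of the new bonds. The other molecule is an alkyne whose triple bond runs between C9 and C4, and neither of these carbons bears hydrogen. A methyl group sits on C9. C4 carries a benzene ring directly, and that ring has a chlorine atom on the carbon next to the one attached to C4. The product holds a new ring of five atoms, and O5-N1, N1-N2 and C9-C4, drawn double, double and triple in the starting molecules, are bonds of that ring.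

39 reactions that we have computed ourselves make up a card (the numbers of one class's reactions, counted together) of this reaction's class: each is, as drawn, a 1,3-dipolar cycloaddition of nitrous oxide to an alkyne; these reactions all pair nitrous oxide with a disubstituted alkyne. Measured from the separated molecules, every barrier here is an electronic energy at ωB97M-V/def2-TZVP//B3LYP-D3(BJ)/def2-SVP in the gas phase. The card's barriers: median 29.0 kcal/mol; eight in ten from 27.3 kcal/mol to 30.2 kcal/mol. The card checks itself: one member is left out and estimated by the median of the rest, and so each in turn; the mean miss is 1.0 kcal/mol, and for 95% of the members the estimate comes within two kcal/mol. For this reaction, left out of the count, the card says 28.9 kcal/mol. Computed, this reaction's barrier comes to 29.9 kcal/mol. This reaction's barrier falls inside the span of eight of ten of the card's barriers. The estimate is 1.0 kcal/mol too low; this miss is about as large as the card's mean error, 1.0 kcal/mol. At the saddle point, for O5-C9 the card's middle eight tenths run from 2.12 Å to 2.22 Å, the card's estimate is 2.18 Å, the calculated length 2.09 Å; for N2-C4 the card's middle eight tenths run from 1.98 Å to 2.07 Å, the card's estimate is 2.04 Å, the calculated length 2.08 Å.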